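`CC1(C)N=C(N)N=C(N)N1c1ccc([C:5](CCl)=[O:6])cc1.[RuH2:3]<-1<-2(<-[P](CC[NH:1]2CC[P]1(C)C)(C)C)<-[C-]#[O+]`

A: On both sides of this step the six-membered ring with three nitrogens and two amino groups stays joined to the benzene ring, and the chloromethyl group stays on C5: `CC1(C)N=C(N)N=C(N)N1c1ccc([C:5](CCl)=[O:6])cc1.[RuH2:3]<-1<-2(<-[P](CC[NH:1]2CC[P]1(C)C)(C)C)<-[C-]#[O+]>>CC1(C)N=C(N)N=C(N)N1c1ccc([C@@H:5](CCl)[O-:6])cc1.[RuH+:3]<-1<-2(<-[C-]#[O+])<-[NH:1](CC[P]1(C)C)CC[P]2(C)C`.

B: What happens here is the shift of a hydride from a pincer complex of ruthenium to a carbonyl group, as far as the ion pair.

A: In the starting complex Ru3 carries carbon monoxide and an amine pincer with two dimethylphosphino arms. Ru3 also carries a second hydride beside H3, and H1 sits on N1, the amine nitrogen of the pincer.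

B: The energies and geometries stem from a neural network potential, OrbMol v2.

A: What does the carbonyl group bring to the step?

B: C5 is bonded to O6, to the benzene ring and to the chloromethyl group. As drawn, C5-H3 forms, and Ru3-H3 breaks. After the step O6 carries the negative charge, and C5 has become a stereocentre.

A: How do the partners lie before the step?

B: The two molecules lie together as a single complex at the start. No bond lengths are given for the start and the end, as too few were checked.

A: What shape does the saddle point take, then?

B: At the saddle point C5-H3 is 1.69 Å, and at the transition state Ru3-H3 measures 1.76 Å. At the transition state O6···H1 comes to 1.80 Å, and at the saddle point N1-H1 comes to 1.03 Å. At the transition state O6-C5 measures 1.24 Å, and at the transition state Ru3-N1 comes to 2.18 Å. The angle Ru3-H3-C5 is 147° at the saddle, and the angle N1-H1-O6 is 161° at the saddle.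

A: Where does H3 sit after the step?

B: The drawing leaves it out, but at the end H3 is still held by Ru3 as well.

A: And where do H1 and the two charged partners end up?

B: At the end H1 is still on N1 and holds O6, and the two ions lie together as a pair.

A: What about the energies along this path?

B: OrbMol v2 approximates ωB97M-V/def2-TZVPD, and a small network trained at that level on similar steps corrected its electronic energies.

A: Zero-point energy is missing from the electronic energies, and a hydrogen moves in this step.

B: Counting starts at the starting minimum, in gas-phase electronic energy.

A: The path crosses a saddle point 2.7 kcal/mol above the start.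

B: The start is one located arrangement of the partners, in one conformer, which need not be the lowest.

A: The step ends 2.8 kcal/mol below its start, and the ion pair faces a barrier that comes to 5.5 kcal/mol for the way back.

B: One barrier of the step, forward or back, lies near the method's error.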